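Which bonds change in `c1ccc([C:3]#[N+:4][N-:2][C:5](c2cccnc2)=[CH2:8])cc1>>c1ccc([C:3]2=[N:4][N:2]=[C:5](c3cccnc3)[CH2:8]2)cc1`, and how high is the barrier of this step?

As drawn, from left to right, this step is a 1,5-electrocyclisation of an N-vinyl nitrile imine.

C3-C8 has to be made, and it is the one bond that forms. N2-C5 rises to a double bond. C3-N4 drops to a double bond from the triple bond drawn in the reactant. C5-C8 drops to a single bond. No bond breaks outright: the other three changes are changes of order between atoms that stay bonded.

The reactant is an open chain of five labelled atoms, with C3 and C8 as its two ends. C3 carries a phenyl ring and no hydrogen, and its triple bond runs to N4, which bears a formal positive charge. The neighbouring nitrogen, N2, bears a formal negative charge and is singly bonded to C5. C5 carries a pyridine ring, and its double bond runs to C8, a methylene end with two hydrogens. The two formal charges thus stand on adjacent atoms. The phenyl and pyridine rings carry no further substituent, and both are drawn unchanged on the two sides of the reaction.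

The product is neutral and holds a new five-membered ring of two adjacent nitrogens and three carbons, closed by C3-C8. C8 is now a ring methylene bonded to both C3 and C5, with its two hydrogens in place. C3 bears the phenyl ring and a double bond to N4; C5 bears the pyridine ring and a double bond to N2.

B3LYP-D3(BJ)/def2-SVP for energies, geometries and harmonic frequencies alike, an ideal gas at 298.15 K and 1 atm; in this class one molecule passes through the saddle point, and barriers count from the reactant at its lowest located minimum.

The Gibbs free energy of activation is the electronic barrier plus the changes in zero-point energy and thermal enthalpy, plus the entropy term, which is minus the temperature times the change in entropy.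

In electronic energy 16.0 kcal/mol, in free energy 17.1 kcal/mol: this reaction's correction comes to +1.1 kcal/mol.

The entropy term alone comes to +2.3 kcal/mol: a single molecule keeps its translation and nearly all its rotation on the way to the saddle point.

In the 99 reactions counted for this class the median correction is +0.7 kcal/mol, four in five from -0.1 kcal/mol to +1.2 kcal/mol; here it lies inside that range.

Among these reactions a correction of +0.7 kcal/mol brought the electronic barrier to the one in free energy, within a margin of 0.8 kcal/mol, in at least four cases in five.

16.0 kcal/mol plus 0.7 kcal/mol makes 16.7 kcal/mol; computed: 17.1 kcal/mol; the gap, 0.4 kcal/mol, lies inside the margin.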